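Which bonds are made and which are broken in `O=[S@:7]1[CH2:4][CH:6]=[CH:3][C@@H:1](c2ccc(C(F)(F)F)cc2)[O:9]1>>O=[S:7]=[O:9].FC(F)(F)c1ccc(/[CH:1]=[CH:3]/[CH:6]=[CH2:4])cc1`?

Two bonds have to be broken, C4-S7 and C1-O9, and no pair of atoms that starts apart ends up joined by a new bond.

As drawn, from left to right, this step is a retro-hetero-Diels-Alder loss of sulfur dioxide from a sultine to a diene.

Begin with the left side. The sultine is a ring of six atoms: S7, O9, C1, C3, C6 and C4, with C4 closing back onto S7. S7 carries a further oxygen, doubly bonded and outside the ring, and it is drawn as a stereocentre. O9 links S7 to C1. C1 is drawn as a stereocentre too; it holds one hydrogen and a phenyl ring with a trifluoromethyl group at the para position. C3 and C6 each hold one hydrogen and share the carbon-carbon double bond of the sultine ring. C4 is a methylene group between C6 and S7.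

The right side holds two separate molecules. One is sulfur dioxide, `O=[S:7]=[O:9]`, where S7 has two oxygens: the one from outside the ring and O9, now bonded to S7 alone. S7-O9 rises to a double bond. The other is the diene, `[CH2:4]=[CH:6]/[CH:3]=[CH:1]/c1ccc(C(F)(F)F)cc1`, a chain of four carbons running C4, C6, C3, C1, with the aryl ring on C1. C4-C6 rises to a double bond, C3-C1 rises to a double bond, and C6-C3 drops to a single bond. C4 is now a methylene end. The C3-C1 double bond is drawn trans, with the aryl ring and C6 on opposite sides. S7 and C1 carry no stereo mark on the right side.

A reaction energy is the difference between the separate, relaxed molecules of the two sides; all energies are electronic energies in the gas phase; both levels are run on one set of geometries, from B3LYP-D3(BJ)/def2-SVP.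

For this step the calculation gives a reaction energy of 10.1 kcal/mol at B3LYP-D3(BJ)/def2-SVP and of 5.3 kcal/mol at ωB97M-V/def2-TZVP, a shift of -4.8 kcal/mol.

In this class, with 326 steps counted, the shift has its median at -5.8 kcal/mol; -6.9 kcal/mol to -4.1 kcal/mol holds eight of ten; this step is among those counted and lies inside that span.

On a further step of the class, take 5.8 kcal/mol off its reaction energy at B3LYP-D3(BJ)/def2-SVP to estimate the one at ωB97M-V/def2-TZVP, allowing 1.7 kcal/mol (how far the span above reaches from its median); what the margin covers is the shift's spread among the counted steps, not the error of either level.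

On this step: 10.1 kcal/mol less 5.8 kcal/mol gives 4.3 kcal/mol, against 5.3 kcal/mol at ωB97M-V/def2-TZVP; the difference, 1.0 kcal/mol, is inside the margin.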